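`CO[Si:6]OC.C[SiH:2](C)C`

Notes to self: one saddle point, several levels. Si6 carries two methoxy groups and nothing else, while Si2 carries three methyl groups and H2. As drawn, the step is `CO[Si:6]OC.C[SiH:2](C)C>>CO[SiH:6](OC)[Si:2](C)(C)C`. As drawn, from left to right, this step is an insertion of a silylene into the Si-H bond of a hydrosilane. The silylene in this step bears two groups bonded through oxygen on its silicon.

Reading the drawing again: Si6-Si2 forms, Si6-H2 forms and Si2-H2 breaks, which makes two bonds formed and one broken. In the product, Si6 holds both methoxy groups, the former H2 and Si2, and Si2 keeps its three methyl groups.

The saddle point and the minima on both sides were optimised at B3LYP-D3(BJ)/def2-SVP. Every other level here is a single point on those geometries. What does each of the other levels do to the barrier? What does the dispersion term do to it? And what is the reaction energy at each level? The level is B3LYP-D3(BJ)/def2-SVP in the gas phase and the energies are given in electronic energy, unless something else is named; a barrier is counted from the separated molecules.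

Shifts come first, starting with the dispersion term: at B3LYP-D3(BJ)/def2-SVP, in electronic energy, the D3(BJ) dispersion term lowers the barrier, counted from the separated molecules, by 7.1 kcal/mol. Three of the levels share one functional and differ in basis set, so I take them one basis set after another. For the first basis set, in electronic energy in the gas phase, the change from B3LYP-D3(BJ)/def2-SVP to M06-2X/6-31G(d)//B3LYP-D3(BJ)/def2-SVP moves the barrier, counted from the separated molecules, by 0.1 kcal/mol, which counts as about the same. With the second, in electronic energy in the gas phase, the change from B3LYP-D3(BJ)/def2-SVP to M06-2X/6-311+G(d,p)//B3LYP-D3(BJ)/def2-SVP raises the barrier, counted from the separated molecules, by 1.3 kcal/mol. With the third, in electronic energy in the gas phase, the change from B3LYP-D3(BJ)/def2-SVP to M06-2X/def2-TZVP//B3LYP-D3(BJ)/def2-SVP moves the barrier, counted from the separated molecules, by 0.5 kcal/mol, which counts as about the same. For the remaining level, in electronic energy in the gas phase, the change from B3LYP-D3(BJ)/def2-SVP to ωB97X-D/def2-SVP//B3LYP-D3(BJ)/def2-SVP moves the barrier, counted from the separated molecules, by 0.1 kcal/mol, which counts as about the same.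

Now the barriers themselves, in the same order of levels. The geometry's own level has a barrier of 23.7 kcal/mol in electronic energy above the separated molecules at B3LYP-D3(BJ)/def2-SVP in the gas phase. Next stands a barrier of 30.8 kcal/mol in electronic energy above the separated molecules at B3LYP/def2-SVP//B3LYP-D3(BJ)/def2-SVP in the gas phase. The first basis set of the shared functional has a barrier of 23.8 kcal/mol in electronic energy above the separated molecules at M06-2X/6-31G(d)//B3LYP-D3(BJ)/def2-SVP in the gas phase. The second has a barrier of 25.0 kcal/mol in electronic energy above the separated molecules at M06-2X/6-311+G(d,p)//B3LYP-D3(BJ)/def2-SVP in the gas phase. The third has a barrier of 23.2 kcal/mol in electronic energy above the separated molecules at M06-2X/def2-TZVP//B3LYP-D3(BJ)/def2-SVP in the gas phase. The remaining level has a barrier of 23.6 kcal/mol in electronic energy above the separated molecules at ωB97X-D/def2-SVP//B3LYP-D3(BJ)/def2-SVP in the gas phase.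

Then the reaction energies, which compare the two sides of the drawn step. The geometry's own level has a -27.4 kcal/mol reaction energy in electronic energy between the separate, relaxed molecules of the two sides at B3LYP-D3(BJ)/def2-SVP in the gas phase. Next stands a -21.4 kcal/mol reaction energy in electronic energy between the separate, relaxed molecules of the two sides at B3LYP/def2-SVP//B3LYP-D3(BJ)/def2-SVP in the gas phase. The three basis sets of the shared functional have a -26.9 kcal/mol reaction energy in electronic energy between the separate, relaxed molecules of the two sides at M06-2X/6-31G(d)//B3LYP-D3(BJ)/def2-SVP in the gas phase, a -25.5 kcal/mol reaction energy in electronic energy between the separate, relaxed molecules of the two sides at M06-2X/6-311+G(d,p)//B3LYP-D3(BJ)/def2-SVP in the gas phase and a -26.4 kcal/mol reaction energy in electronic energy between the separate, relaxed molecules of the two sides at M06-2X/def2-TZVP//B3LYP-D3(BJ)/def2-SVP in the gas phase. The remaining level has a -29.5 kcal/mol reaction energy in electronic energy between the separate, relaxed molecules of the two sides at ωB97X-D/def2-SVP//B3LYP-D3(BJ)/def2-SVP in the gas phase.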